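`C[C:3](=[O:2])[N:9](C)[CH:8](N)[OH:6]`

A: Start with the bonds. C3-H8 forms and O2-H6 forms; C8-H8 breaks and O6-H6 breaks. The reactant is `C[C:3](=[O:2])[N:9](C)[CH:8](N)[OH:6]`, the product `C[CH:3]([OH:2])[N:9](C)[C:8](N)=[O:6]`.

B: Then two hydrogens change places across N9. H8 goes from one carbon to the other, H6 from one oxygen to the other.

A: Yes. C3 starts as the acetyl carbon, double bonded to O2. C8 starts as the carbon that carries the amino group, the hydroxyl group and H8. N9 joins the two carbons and keeps its methyl group.

B: And the bonds to oxygen?

A: C3-O2 drops to a single bond, and C8-O6 rises to a double bond. In the end the carbonyl group sits on the other side of N9.

B: What ring do the reacting atoms make at the saddle point?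

A: Six of the seven named atoms form a ring there, and a bond that changes only in its computed order lies outside it.

B: Then my questions. Do the two hydrogens travel in one stage? Which of them moves ahead of the other? Where on the path does the transition state lie, and how high is it?

A: Two conventions to begin with: the bond orders are of Wiberg's kind, in the IAO basis. And for the energies, what follows is electronic energy at B3LYP-D3(BJ)/def2-SVP in the gas phase wherever nothing else is named, with each barrier counted from the minimum at the reactant end of the path.

B: The position of the saddle point, then.

A: In the calculation, the transition state lies at 30% of the stretch of the path in which the bonds change, and judged by how far the bond changes have come, the transition state is early.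

B: How high?

A: The path's own top is a 58.0 kcal/mol barrier in electronic energy above the minimum at the reactant end of the path at B3LYP-D3(BJ)/def2-SVP in the gas phase. A single point on the same geometry yields a 59.5 kcal/mol barrier in electronic energy above the minimum at the reactant end of the path at ωB97M-V/def2-TZVP//B3LYP-D3(BJ)/def2-SVP in the gas phase.

B: Now the sequence. Compare the hydrogen on carbon with the hydrogen on oxygen.

A: On the carbon side against the oxygen side, along the path C8-H8 changes before O6-H6. For the new bonds, along the path C3-H8 changes before O2-H6.

B: And the two bonds to H6 among themselves?

A: The computed bond orders say that along the path O2-H6 and O6-H6 change together.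

B: Is there a pause between the two transfers?

A: As for the shape, along the path the bonds change in one stage.

B: Show me the molecule past the saddle point. I want to see where H8 stands between C8 and C3, and where H6 stands between O6 and O2.

A: Look at all four bonds: 52% into the stretch of the path in which the bonds change, the electronic energy at B3LYP-D3(BJ)/def2-SVP in the gas phase stands at 49.8 kcal/mol above the minimum at the reactant end of the path; C3-H8 is 1.19 Å long (bond order 0.76), O2-H6 is 1.50 Å long (0.29), C8-H8 is 1.81 Å long (0.10), O6-H6 is 1.10 Å long (0.56).

B: Now H6 alone. Where does each of its bonds reach the midpoint of its change?

A: On the breaking side, O6-H6 is half changed at 65% of the stretch of the path in which the bonds change; on the forming side, O2-H6 is half changed at 64% of that stretch.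

B: Then go to the product end of the stretch. What are the four distances there, and what is the energy?

A: At that end of the stretch the picture is this: 99% into the stretch of the path in which the bonds change, the electronic energy at B3LYP-D3(BJ)/def2-SVP in the gas phase stands at 12.5 kcal/mol above the minimum at the reactant end of the path; C3-H8 is 1.13 Å long (bond order 0.90), O2-H6 is 0.98 Å long (0.76), C8-H8 is 2.09 Å long (0.01), O6-H6 is 1.71 Å long (0.10).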